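In the step `COC[C@:8]1(C)[CH:1]=[CH:4][CH2:7][S:5]1(=O)=O>>COC/[C:8](C)=[CH:1]\[CH:4]=[CH2:7].O=[S:5]=O`, which bonds are made and broken, and how high is the barrier?

C8-S5 and C7-S5 are the two bonds that break, and both join the ring carbons to sulfur. The bonds to be made are double bonds between carbons already joined: C8-C1 rises to a double bond and C4-C7 rises to a double bond, while C1-C4 drops to a single bond. No new pair of atoms is joined anywhere in the step, and no hydrogen changes place.

The reactant is a five-membered cyclic sulfone. Its ring runs from C8 through C1, C4, C7 and S5 back to C8, with the one carbon-carbon double bond between C1 and C4. S5 bears two oxygen atoms, and its bonds to oxygen stand outside the list of bonds that change. C8 carries a methyl group, a methoxymethyl group, C1 and S5, four different partners, so it is a stereocentre as drawn. C7 is a methylene group next to sulfur, and C1 and C4 carry one hydrogen each.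

Breaking both bonds to S5 takes the sulfur atom out with its two oxygens, and the ring opens into two molecules. One is sulfur dioxide. The other is a diene with the chain C8, C1, C4, C7, in which C7 is a methylene end and C8 is an alkene carbon holding the methyl and methoxymethyl groups. The stereocentre of the reactant has no counterpart in the diene, where the C8-C1 double bond is drawn with a defined geometry. The methyl group and the methoxymethyl group come through unchanged. All five bond changes belong to the same step.

No structure was relaxed in a solvent: each number there rests on single points at the gas-phase geometries and is set against the gas phase; energies are electronic, at B3LYP-D3(BJ)/def2-SVP, the barrier counted from the minimum at the reactant end of the path; 0.5 kcal/mol or less counts as about the same.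

For the extrusion of sulfur dioxide from the ring, the calculation gives a barrier of 16.7 kcal/mol in the gas phase.

The conductor-like model raises the barrier by 2.0 kcal/mol in acetonitrile and raises it by 1.1 kcal/mol in toluene.

SMD raises the barrier by 1.6 kcal/mol in acetonitrile and raises it by 0.6 kcal/mol in toluene.

For each solvent the two continuum models, the conductor-like one and SMD, give barriers within 0.5 kcal/mol of each other.

By charge is meant the IAO charge.

The labelled atoms are C8, C1, C4 and C7 of the ring and the sulfur atom S5 as drawn: at them C8-S5 and C7-S5 break, C8-C1 and C4-C7 each rise to a double bond, and C1-C4 drops to a single bond.

Signs aside, the labelled atoms bear 0.60 e less charge at the transition state than at the reactant end of the path.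

In every 100 steps computed alike whose labelled atoms bear over 0.10 e less charge, signs aside, at the transition state, acetonitrile in the conductor-like model lowers the barrier in 31, raises it in 33 and leaves it about the same in 36: this step belongs to the 33 with the higher barrier; in SMD acetonitrile raises this step's barrier. B3LYP-D3(BJ)/def2-SVP puts this step's gas-phase barrier too low: on the same geometries ωB97M-V/def2-TZVP gives 30.6 kcal/mol.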